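The heavy atoms of the bonds to make and break are labelled in `C[CH2:9][OH:3].FC(F)[C:1](c1ccco1)=[O:7]>>C[CH:9]=[O:3].FC(F)[C@H:1](c1ccco1)[OH:7]`: H9-C9 and O3-H3 break, H9-C1 and H3-O7 form. The step drawn here, read from left to right, is an uncatalysed transfer of two hydrogens from an alcohol to a carbonyl group. The alcohol is ethanol, `C[CH2:9][OH:3]`. Its carbon C9 carries a methyl group, the hydroxyl oxygen O3, the hydrogen H9 and a further hydrogen. O3 holds the hydrogen H3. The other reactant is the ketone `[O:7]=[C:1](c1ccco1)C(F)F`. Its carbonyl carbon C1 is double-bonded to O7 and carries two groups: a furan ring, joined through the ring carbon next to the ring oxygen, and a difluoromethyl group. H9 passes from C9 to C1, and H3 passes from O3 to O7. C9-O3 rises to a double bond, and the product on that side is acetaldehyde, `C[CH:9]=[O:3]`. C1-O7 drops to a single bond, and the product on that side is the alcohol `[OH:7][C@@H:1](c1ccco1)C(F)F`. This alcohol has H9 and the hydroxyl oxygen O7 on C1, and the drawing fixes one configuration at that carbon. The zero of every barrier is the separated molecules; a solvent model enters by single points alone, on the geometries optimised in the gas phase; one level serves throughout, B3LYP-D3(BJ)/def2-SVP, and the energies are electronic. This step has a barrier of 19.9 kcal/mol in the gas phase and one of 21.3 kcal/mol in a conductor-like polarizable continuum model of toluene, and the shift is +1.4 kcal/mol. Taking the 249 counted steps of the class together, the median of the shifts is +1.4 kcal/mol, and +1.0 kcal/mol to +1.7 kcal/mol is the span of eight in ten; this step is one of the counted; it lies within that span. Should a further step of the class come up, the barrier in the conductor-like model of toluene is estimated as the one in the gas phase plus 1.4 kcal/mol; the margin on that is 0.4 kcal/mol (so far does the span reach from its median); the margin tells how well the one medium's barrier can stand in for the other's, nothing on the continuum model's accuracy. For the step at hand, 19.9 kcal/mol plus 1.4 kcal/mol gives 21.3 kcal/mol, the very value computed in the conductor-like model of toluene, to the tenth; without the 1.4 kcal/mol of the rule the gap is 1.4 kcal/mol. B3LYP-D3(BJ)/def2-SVP puts this step's gas-phase barrier too low: on the same geometries ωB97M-V/def2-TZVP gives 28.5 kcal/mol.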